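Let me read the drawing. The diene is `F[C:6]([CH:1]=[CH2:8])=[CH2:9]`. Fluorine sits on C6, one of the two inner carbons. C9 is the methylene end bonded to C6. C8 is the methylene end bonded to C1, the other inner carbon. The second partner is `FC(F)[CH:7]=[O:2]`. C7 is the carbonyl carbon and it bears the difluoromethyl group. O2 is the carbonyl oxygen. So C7 and O2 are the two atoms that must take up the diene ends.

There are two ways to pair them. I write down the one drawn here: `F[C:6]([CH:1]=[CH2:8])=[CH2:9].FC(F)[CH:7]=[O:2]>>FC(F)[C@@H:7]1[CH2:8][CH:1]=[C:6](F)[CH2:9][O:2]1`. C8-C7 forms and C9-O2 forms. C1-C6 rises to a double bond. C8-C1 and C6-C9 each drop to a single bond. C7-O2 drops to a single bond as well. That is the para way. In the meta way the ends swap partners: C9-C7 forms and C8-O2 forms. Each way carries two names, endo and exo. The endo para path leads to `FC1=CC[C@@H](C(F)F)OC1` and the exo para path to `FC1=CC[C@H](C(F)F)OC1`. The endo meta path leads to `FC1=CCO[C@@H](C(F)F)C1` and the exo meta path to `FC1=CCO[C@H](C(F)F)C1`. The para products are mirror images of each other, as are the meta products, but the hand drawn is arbitrary: each path gives both enantiomers. Each product ring has six atoms. Four paths, then, from one starting pair.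

What would the structures alone suggest? The forecaster reasoned that lone pairs on fluorine would enrich C9. An attack of C9 on C7 should leave positive charge on C6, C1 and C8, with fluorine on the carbon carrying most of it. An attack of C8 on C7 should leave that charge on C1, C6 and C9, with fluorine on the central carbon of the three. The forecaster expected that fluorine would help little there and that its inductive pull would hurt. The forecaster expected that both meta paths would have lower barriers than both para paths. The forecaster expected that the endo meta path would lie slightly below the exo meta path because a polarized carbon-hydrogen bond of the difluoromethyl group could make a mildly attractive contact with the diene. The forecaster expected that the exo para path would edge out the endo para path because fluorine-fluorine repulsion should set in at C6 in the endo geometry.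

Energies are given in electronic energy at ωB97M-V/def2-TZVP//B3LYP-D3(BJ)/def2-SVP in the gas phase and a barrier is counted from the separated molecules, unless something else is named. The blind forecast that the barriers would rise in the order the endo meta path, the exo meta path, the exo para path and the endo para path holds as far as the calculation tells them apart: in rising order of the barrier in electronic energy above the separated molecules at ωB97M-V/def2-TZVP//B3LYP-D3(BJ)/def2-SVP in the gas phase: the exo meta path, 18.4 kcal/mol, and the endo meta path, 18.6 kcal/mol, about the same; the endo para path, 23.2 kcal/mol, and the exo para path, 23.3 kcal/mol, about the same.

I take the meta pair. The barrier in electronic energy above the separated molecules at ωB97M-V/def2-TZVP//B3LYP-D3(BJ)/def2-SVP in the gas phase of the endo meta path and that of the exo meta path lie 0.2 kcal/mol apart, which counts as about the same. The exo meta path and the endo meta path lie too close to name a winner.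

Now I set the para pair beside the exo meta path. The barrier in electronic energy above the separated molecules at ωB97M-V/def2-TZVP//B3LYP-D3(BJ)/def2-SVP in the gas phase of the endo para path lies 4.8 kcal/mol above that of the exo meta path. The barrier in electronic energy above the separated molecules at ωB97M-V/def2-TZVP//B3LYP-D3(BJ)/def2-SVP in the gas phase of the exo para path lies 4.9 kcal/mol above that of the exo meta path. Across the four paths I note a range of 4.9 kcal/mol between the lowest and the highest value of the barrier in electronic energy above the separated molecules at ωB97M-V/def2-TZVP//B3LYP-D3(BJ)/def2-SVP in the gas phase in the series.

Now I go into the saddle points. At each transition state the reacting atoms form a ring of six atoms. Before I read them I fix the scale. The charges are IAO charges and the bond orders are of Wiberg's kind, in the IAO basis, at B3LYP-D3(BJ)/def2-SVP.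

I start with the endo meta path. The two forming bonds have made 39% of their change in bond order on average at the transition state of the endo meta path. C9-C7 is further along than C8-O2 at the transition state of the endo meta path. Here the transition state of the endo meta path is early. I write down a synchronicity of 0.78 at the transition state of the endo meta path.

Next, the exo meta path. The two forming bonds have made 39% of their change in bond order on average at the transition state of the exo meta path. C9-C7 is further along than C8-O2 at the transition state of the exo meta path. Here the transition state of the exo meta path is early. I write down a synchronicity of 0.80 at the transition state of the exo meta path.

Then the endo para path. The two forming bonds have made 41% of their change in bond order on average at the transition state of the endo para path. In the bond pair, at the transition state of the endo para path, C9-O2 is less advanced than C8-C7. Here the transition state of the endo para path is central. I write down a synchronicity of 0.81 at the transition state of the endo para path.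

Then the exo para path. The two forming bonds have made 40% of their change in bond order on average at the transition state of the exo para path. Here the transition state of the exo para path is central. I write down a synchronicity of 0.86 at the transition state of the exo para path.

Now the two diene ends, path by path. The endo meta path has C9 with a charge of -0.33 e at the transition state of the endo meta path and C8 with a charge of -0.13 e. The exo meta path has C9 with a charge of -0.34 e at the transition state of the exo meta path and C8 with a charge of -0.13 e. The endo para path has C8 with a charge of -0.27 e at the transition state of the endo para path and C9 with a charge of -0.18 e. The exo para path has C8 with a charge of -0.29 e at the transition state of the exo para path and C9 with a charge of -0.17 e.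

I move to the products. In rising order of the reaction energy in electronic energy between the separate, relaxed molecules of the two sides at ωB97M-V/def2-TZVP//B3LYP-D3(BJ)/def2-SVP in the gas phase: the endo meta path, -33.5 kcal/mol, and the exo meta path, -33.5 kcal/mol, about the same; the endo para path, -32.2 kcal/mol, and the exo para path, -32.2 kcal/mol, about the same.

Does the reaction energy go along with the barrier here?

Among the four paths, in every pair that differs in both, the lower barrier in electronic energy above the separated molecules at ωB97M-V/def2-TZVP//B3LYP-D3(BJ)/def2-SVP in the gas phase goes with the lower reaction energy between the separate, relaxed molecules of the two sides.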